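The question: what happens to the reacting atoms along the path of `[CH:8]#[N+:7][CH2-:1].C[C:5](C(=O)C(F)(F)F)=[CH2:3]>>C[C@:5]1(C(=O)C(F)(F)F)[CH:8]=[N:7][CH2:1][CH2:3]1`, where does the transition state lie, and how high is the barrier?

Two separate molecules stand at the reactant end of the path. One of them, `[CH:8]#[N+:7][CH2-:1]`, is an open chain of three heavy atoms, C8, N7 and C1. N7 carries a positive formal charge and C1 a negative one; C8 bears one hydrogen and C1 bears two. The other molecule, `C[C:5](C(=O)C(F)(F)F)=[CH2:3]`, holds the double bond C5-C3. C3 is a methylene end with two hydrogens. C5 carries a methyl group and a carbonyl group, and the carbonyl carbon in turn carries a trifluoromethyl group.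

The product `C[C@:5]1(C(=O)C(F)(F)F)[CH:8]=[N:7][CH2:1][CH2:3]1` holds a five-membered ring with one nitrogen atom in it. Reading the labels round it, C5 is joined to C8, C8 to N7, N7 to C1, C1 to C3 and C3 to C5. C5 keeps its methyl and carbonyl groups and has four carbon neighbours.

Two bonds form, C8-C5 and C1-C3. C8 bonds to C5, the substituted carbon, and C1 bonds to C3, the methylene end. C5-C3 drops to a single bond, and C8-N7 drops from a triple to a double bond.

As drawn, from left to right, this step is a 1,3-dipolar cycloaddition of a nitrile ylide to an alkene.

Unless something else is named, barriers are counted from the complex of the two partners and given in electronic energy, in the gas phase, at B3LYP-D3(BJ)/def2-SVP. The charges are IAO charges and the bond orders are of Wiberg's kind, in the IAO basis.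

The distances to watch are C8-C5 and C1-C3, and once 2% of the stretch of the path in which the bonds change lies behind, the electronic energy at B3LYP-D3(BJ)/def2-SVP in the gas phase has come to 1.8 kcal/mol above the complex of the two partners; C8-C5 measures 2.78 Å (bond order 0.05), C1-C3 measures 2.68 Å (0.10).

Where on the path does the transition state lie? 25% of the stretch of the path in which the bonds change lies before the transition state.

How high is the barrier? The calculation gives a 3.9 kcal/mol barrier at B3LYP-D3(BJ)/def2-SVP in the gas phase, in electronic energy, above the complex of the two partners. Beside it stands a 5.7 kcal/mol barrier at ωB97M-V/def2-TZVP//B3LYP-D3(BJ)/def2-SVP in the gas phase, in electronic energy, above the complex of the two partners.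

How far have the two forming bonds come at the transition state? The two forming bonds have made 20% of their change in bond order at the transition state, on average: by that measure (under 40% early, over 60% late) it is early; where it lies on the way, in per cent of the stretch, is another measure. The path runs in one stage. The transition state has the s-trans shape: the non-reacting carbonyl group on C5 has its oxygen on the side of its bond to C5 away from the double bond C5-C3.

C8-C5 and C1-C3 remain the bonds to read, and once 96% of the stretch of the path in which the bonds change lies behind, the electronic energy at B3LYP-D3(BJ)/def2-SVP in the gas phase has come to 49.3 kcal/mol below the complex of the two partners; C8-C5 measures 1.75 Å (bond order 0.82), C1-C3 measures 1.57 Å (0.97). At 96% of that stretch the path is not yet at its end: the energy there lies 9.5 kcal/mol above the minimum at the product end of the path. The calculation finds a -58.8 kcal/mol reaction energy at B3LYP-D3(BJ)/def2-SVP in the gas phase, in electronic energy, between the minima at the two ends of the path. For steps of this kind the more reliable ωB97M-V/def2-TZVP puts the reaction energy about 8 kcal/mol lower than B3LYP-D3(BJ)/def2-SVP does, which would make it about -67 kcal/mol for this step.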